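Two molecules stand at the start of both paths: `C1C[N+:1]([O-:4])=[CH:8]C1` and the alkene `C[C:2](C)=[CH2:7]`. The first has a five-membered ring in which C8 is doubly bonded to N1, and O4, with its formal negative charge, is bonded to N1, which bears the formal positive charge. In the alkene, C2 and C7 are the two ends of the double bond: C7 is a methylene end, and C2 is the substituted carbon, bearing two methyl groups. Both paths make two new bonds, one at C8 and one at O4, and both close a new five-membered ring. What differs is which alkene carbon goes to which end.

On the substituted carbon at carbon path, `C1C[N+:1]([O-:4])=[CH:8]C1.C[C:2](C)=[CH2:7]>>C[C:2]1(C)[C@@H:8]2CCC[N:1]2[O:4][CH2:7]1`, C8-C2 forms and O4-C7 forms. On the substituted carbon at oxygen path, `C1C[N+:1]([O-:4])=[CH:8]C1.C[C:2](C)=[CH2:7]>>C[C:2]1(C)[O:4][N:1]2CCC[C@@H:8]2[CH2:7]1`, C8-C7 forms and O4-C2 forms. On both paths, C8-N1 drops to a single bond and C2-C7 drops to a single bond. The carbon with the two methyl groups ends up bonded to C8 in `C[C:2]1(C)[CH2:7][O:4][N:1]2CCC[C@H:8]21` and to O4 in `CC1(C)C[C@H]2CCCN2O1`.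

Three questions are open. How long are the forming bonds at each transition state? How high is each barrier? And what distinguishes the two transition states in their charges?

By bond order is meant the Wiberg bond order in the IAO basis, by charge the IAO charge, at B3LYP-D3(BJ)/def2-SVP. Along the path that joins C8 to C2, the reacting atoms form a ring of five atoms at the saddle point, and the optimised structure has 2.20 Å for C8-C2 and 2.02 Å for O4-C7 at the transition state of the substituted carbon at carbon path. At the transition state of the substituted carbon at carbon path, O4-C7 and C8-C2 are about equally far along. The path that joins C8 to C7 also passes through a ring of five atoms, with 2.14 Å for C8-C7 and 2.14 Å for O4-C2 at the transition state of the substituted carbon at oxygen path. Where does each saddle point stand between the starting molecules and the product? The transition state of the substituted carbon at carbon path is central, and the transition state of the substituted carbon at oxygen path is early.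

For the energies that come next, the setting, unless another is named: electronic energy, ωB97M-V/def2-TZVP//B3LYP-D3(BJ)/def2-SVP, the gas phase, with a barrier measured from the separated molecules. Between the two paths, going from the substituted carbon at carbon path to the substituted carbon at oxygen path lowers the barrier in electronic energy above the separated molecules at ωB97M-V/def2-TZVP//B3LYP-D3(BJ)/def2-SVP in the gas phase by 4.3 kcal/mol, from 17.8 kcal/mol to 13.5 kcal/mol. On these numbers, the substituted carbon at oxygen path is favoured over the substituted carbon at carbon path, of the paths computed. Beside these stands a second pair: the barrier in electronic energy above the separated molecules at B3LYP-D3(BJ)/def2-SVP in the gas phase on the substituted carbon at oxygen path, 8.2 kcal/mol, is lower than that on the substituted carbon at carbon path, 12.6 kcal/mol. Turning to the two products, the reaction energy in electronic energy between the separate, relaxed molecules of the two sides at ωB97M-V/def2-TZVP//B3LYP-D3(BJ)/def2-SVP in the gas phase on the substituted carbon at carbon path, -29.5 kcal/mol, is higher than that on the substituted carbon at oxygen path, -34.9 kcal/mol.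

What, then, do the charges look like at the two saddle points? The atom to ask about next is C8. The charge on C8 at the transition state of the substituted carbon at carbon path, -0.05 e, and that at the transition state of the substituted carbon at oxygen path, -0.03 e, are about the same. The two alkene carbons come next, C2 and then C7 in each case. The substituted carbon at carbon path shows a charge of -0.03 e on C2 at the transition state of the substituted carbon at carbon path and a charge of -0.21 e on C7. The substituted carbon at oxygen path shows a charge of 0.10 e on C2 at the transition state of the substituted carbon at oxygen path and a charge of -0.34 e on C7. That leaves O4, the atom that gains a new bond on both paths. The charge on O4 at the transition state of the substituted carbon at carbon path, -0.41 e, is more positive than that at the transition state of the substituted carbon at oxygen path, -0.45 e. Does the charge on O4 at the transition state go along with the barrier?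

In this pair the lower barrier in electronic energy above the separated molecules at ωB97M-V/def2-TZVP//B3LYP-D3(BJ)/def2-SVP in the gas phase goes with the more negative charge on O4 at the transition state.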